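Notes to self on this step. The forecaster could see the structures, the bonds that change, the level and the medium; it could see no energy, no length, no bond order and no charge from the calculation. The reaction as drawn: `Brc1ccc([S@:1](=[O:5])[S:6][CH2:4]c2ccccc2)cc1>>Brc1ccc([S:1][OH:5])cc1.c1ccc([CH:4]=[S:6])cc1`. As drawn, from left to right, this step is a syn elimination of a thiosulfinate over five centres, giving a thiocarbonyl compound and a sulfenic acid.

Reading the left side first: a para-bromophenyl ring sits on S1, S1 also carries the oxygen O5, and S1 is singly bonded to S6. S6 is bonded to C4, a carbon that carries a phenyl ring, H4 and one further hydrogen. On the right side the former H4 sits on O5, and C4 and S6 have left as a separate molecule with a carbon-sulfur double bond. So H4-C4 breaks, H4-O5 forms, S6-S1 breaks, S1-O5 drops to a single bond, and C4-S6 rises to a double bond.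

The forecaster pictured O5 as an internal base that abstracts H4 and S6-S1 as cleaving in the same motion. It reasoned that the three bonding changes would run together with no intermediate. The forecaster reasoned that the phenyl ring should ease the hydrogen transfer, since conjugation with the forming thiocarbonyl should support C4 at the saddle point. The forecaster judged the sulfur-sulfur bond weak and long by nature, and it thought stretching it should cost less than stretching a carbon-sulfur bond in the matching sulfoxide. It also expected the product side to gain from a strong new bond to H4 in the sulfenic acid. The forecaster concluded that the barrier should lie clearly beneath that of an alkyl sulfoxide elimination. For the geometry the forecaster expected H4 to sit roughly midway, with H4-C4 stretched to match. It expected S6-S1 to be stretched well beyond its starting length without being severed. The forecaster concluded that the transition state should lie centrally between reactant and products.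

Now the height of the climb. Convention for the rest of these notes: energies are given in free energy (harmonic, 1 atm) at M06-2X/def2-TZVP//B3LYP-D3(BJ)/def2-SVP in the gas phase and a barrier is counted from the minimum at the reactant end of the path, unless something else is named. The calculation gives a barrier that comes to 20.8 kcal/mol in free energy (harmonic, 1 atm) above the minimum at the reactant end of the path at M06-2X/def2-TZVP//B3LYP-D3(BJ)/def2-SVP in the gas phase. The blind forecast of 28.0 kcal/mol for the barrier in free energy (harmonic, 1 atm) above the minimum at the reactant end of the path at M06-2X/def2-TZVP//B3LYP-D3(BJ)/def2-SVP in the gas phase turned out 7.2 kcal/mol too high. For the far end of the path there is a reaction energy that comes to 3.3 kcal/mol in free energy (harmonic, 1 atm) between the minima at the two ends of the path at M06-2X/def2-TZVP//B3LYP-D3(BJ)/def2-SVP in the gas phase.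

Next, the saddle point itself, located with a single imaginary frequency of 1244i cm-1. What moves in that mode? H4-O5 makes up 50% of the stretching of the three forming and breaking bonds in the imaginary mode, H4-C4 makes up 50% of the stretching of the three forming and breaking bonds in the imaginary mode, and S6-S1 makes up 0% of the stretching of the three forming and breaking bonds in the imaginary mode.

Then the geometry, bond by bond. The hydrogen starts out on carbon, with H4-C4 at 1.10 Å at the reactant end of the path, and the optimised saddle point has H4-C4 at 1.35 Å at the transition state. The forecast of 1.35 Å for H4-C4 turned out exactly right, which counts as a hit. On the receiving side, the saddle point has H4-O5 at 1.26 Å, and the path ends with H4-O5 at 0.98 Å at the product end of the path. Over to the sulfur-sulfur bond: the path starts with S6-S1 at 2.20 Å at the reactant end of the path, and the saddle point has S6-S1 at 2.58 Å at the transition state. The forecast of 2.70 Å for S6-S1 turned out 0.12 Å too long, which counts as a hit.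

Last question: how far has each bond come? For this, by bond order is meant the Wiberg bond order in the IAO basis, by charge the IAO charge, at B3LYP-D3(BJ)/def2-SVP. The path starts with H4 with a charge of 0.15 e at the reactant end of the path, O5 with a charge of -0.82 e and S1 with a charge of 0.98 e. The saddle point has H4 with a charge of 0.25 e at the transition state, O5 with a charge of -0.65 e and S1 with a charge of 0.73 e. The bonds there come out with an H4-O5 bond order of 0.42, an H4-C4 bond order of 0.45 and an S6-S1 bond order of 0.41. Beside them stands a C4-S6 bond order of 1.31. In terms of progress, H4-O5 has made 52% of its change in bond order, H4-C4 has made 51% of its change in bond order, and S6-S1 has made 49% of its change in bond order. On average the three forming and breaking bonds stand at 51% of their change in bond order, with a synchronicity of 0.98 at the transition state. The blind forecast that the transition state would be central holds: the saddle point is central.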